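`C[C:7]#[N+:4][O-:5].CC(C)N(C)[C:1]#[N:3]>>CC(C)N(C)[c:1]1[o:5][n:4][c:7](C)[n:3]1`

`C=C[C:7]#[N+:4][O-:5].CC(C)N(C)[C:1]#[N:3]>>C=C[c:7]1[n:4][o:5][c:1](N(C)C(C)C)[n:3]1`

Each of the two reactions drawn here, read from left to right, is a 1,3-dipolar cycloaddition of a nitrile oxide to a cyano group.

The methyl member and the vinyl member share one partner, whose cyano group is the triple bond N3-C1, with C1 bonded to an amine nitrogen that carries one methyl and one isopropyl group. That amine nitrogen stands outside the reacting atoms and keeps both of its groups. The two members also share the nitrile oxide unit, a chain of C7, N4 and O5 with a triple bond C7-N4, a formal positive charge on N4 and a formal negative charge on O5. Two bonds form, C7-N3 and O5-C1, joining the ends of that chain to the two atoms of the cyano group. No bond is drawn as breaking: C7-N4 and N3-C1 remain as bonds of the new ring. The one group that is changed sits directly on C7, an atom that gains a bond: it is a methyl group in the methyl member and a vinyl group in the vinyl member. Each product is an oxadiazole, a five-membered ring running C1, O5, N4, C7, N3, with the amine on C1 and the changed group on C7. The carbon-carbon double bond of the vinyl group stands unchanged in its product as drawn.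

Either member's barrier starts from the separated molecules; one set of geometries, from B3LYP-D3(BJ)/def2-SVP, serves both kinds of energy, and the harmonic frequencies come from there too; the numbers compared are barriers at B3LYP-D3(BJ)/def2-SVP in the gas phase; at 1.0 kcal/mol or less a gap counts as too close to call; zero-point-corrected means that the zero-point energy of the harmonic vibrations is added to the electronic energy.

For the methyl member the barrier in electronic energy is 8.4 kcal/mol, for the vinyl member it is 6.8 kcal/mol; between the two lies a gap of 1.6 kcal/mol, the vinyl member being the lower.

The methyl member's barrier stands at 9.1 kcal/mol and the vinyl member's at 7.6 kcal/mol in the zero-point-corrected energy, a gap of 1.5 kcal/mol with the vinyl member as the lower.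

From electronic energy to the zero-point-corrected energy the methyl member's barrier moves by +0.7 kcal/mol and the vinyl member's by +0.8 kcal/mol; the gap, the vinyl member's barrier less the methyl member's, goes from -1.6 kcal/mol to -1.5 kcal/mol: a move of 0.1 kcal/mol.

Over 60 counted pairs, made of 45 reactions of this class, a single barrier moves by a median of 0.8 kcal/mol, the gap of a pair by a median of 0.3 kcal/mol, signs left aside; eight of ten gaps keep within 0.6 kcal/mol; among the 44 pairs with a called gap in electronic energy the order is the same in the zero-point-corrected energy for 44, the other way round for none and too close to call for none; the count holds this pair too.

When a further pair of the class is taken up, what the gap is in electronic energy serves as the estimate in the zero-point-corrected energy, and 0.6 kcal/mol is what eight of ten keep within; a single barrier is another matter: its median move, 0.8 kcal/mol, is at least twice the gap's, 0.3 kcal/mol; what is counted is how the change of the kind of energy carries through a pair, not the error of the harmonic treatment.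

This pair's own move of the gap, 0.1 kcal/mol, lies within the 0.6 kcal/mol of eight in ten; and the order stands: the lower barrier is the vinyl member's in electronic energy and in the zero-point-corrected energy.

How often such an estimate holds was counted on some computed cases of the class; for further cases it may hold less often.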